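Notes to self on one cycloaddition step. The forecaster saw the structures, the bonds that change, the level and the medium, and it saw no number from the calculation. So start where it started, with the drawing: `CC(C)C[c:8]1[n:2][n:4][cH:9][n:11][n:3]1.[CH:6]#[CH:1]>>CC(C)C[C@:8]12[N:2]=[N:4][C@H:9]([N:11]=[N:3]1)[CH:1]=[CH:6]2`.

As drawn, from left to right, this step is a Diels-Alder reaction of an azine with an alkyne.

Partner A is `CC(C)C[c:8]1[n:2][n:4][cH:9][n:11][n:3]1`, which bears N2, N3, N4, C8, C9 and N11, and partner B is `[CH:6]#[CH:1]`, which bears C1 and C6.

Reading the drawing: partner A is a six-membered ring with four ring nitrogens. C8 and C9 are its two ring carbons, joined to each other through N2 and N4 on one side and through N3 and N11 on the other. C8 carries the isobutyl group and C9 carries a hydrogen. Two bonds form, C8-C6 and C9-C1. In the drawn product, C8-N2, C8-N3, N4-C9 and N11-C9 are single bonds, N2-N4 and N3-N11 are double bonds, and C6-C1 is a double bond.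

Now the forecaster's line of thought. The forecaster reasoned that the four ring nitrogens would make partner A the acceptor. It thought that partner B carried no donor group, so the orbital match should be mediocre. The barrier above the complex of the two partners should depend on that match. The forecaster reasoned that the isobutyl group on C8 should hold back the approach of C6, since C9 carried only a hydrogen. It expected C8-C6 to be the longer of the two forming bonds at the transition state. The forecaster judged the barrier to be neither very low nor very high. It concluded that the transition state should be central.

Over to the calculation, which locates a transition state with a single imaginary frequency of 499i cm-1. Start with the distance at C8: the optimised structure has C8-C6 at 2.20 Å at the transition state, and the forecast of 2.30 Å for C8-C6 is 0.10 Å longer than the calculated value and counts as a hit. Then the distance at C9, with C9-C1 at 2.15 Å; the forecast of 2.18 Å for C9-C1 is 0.03 Å longer than the calculated value and counts as a hit. C9-C1 at the transition state, 2.15 Å, is shorter than C8-C6, 2.20 Å. For comparison, the finished bonds have C8-C6 at 1.49 Å at the product end of the path and C9-C1 at 1.49 Å.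

Next, the height of the climb. Unless something else is named, an energy here is an electronic energy at ωB97M-V/def2-TZVP on geometries from B3LYP-D3(BJ)/def2-SVP in the gas phase and a barrier is counted from the complex of the two partners. One reference figure comes from the geometry level, a barrier that comes to 13.9 kcal/mol above the separated molecules, in electronic energy at B3LYP-D3(BJ)/def2-SVP in the gas phase. The main figure is a barrier that comes to 21.6 kcal/mol above the complex of the two partners, in electronic energy at ωB97M-V/def2-TZVP//B3LYP-D3(BJ)/def2-SVP in the gas phase, and the blind forecast of 23.0 kcal/mol for the barrier in electronic energy above the complex of the two partners at ωB97M-V/def2-TZVP//B3LYP-D3(BJ)/def2-SVP in the gas phase lies 1.4 kcal/mol over the calculated value and counts as a hit.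

On the cost of reshaping the two molecules, the electronic distortion energy of partner B at B3LYP-D3(BJ)/def2-SVP in the gas phase, 8.9 kcal/mol, is smaller than that of partner A, 18.1 kcal/mol. The distorted pair then meets with an electronic interaction energy of -13.2 kcal/mol between the two distorted partners at the transition state at B3LYP-D3(BJ)/def2-SVP in the gas phase. Over the whole step, the calculation has a -35.5 kcal/mol reaction energy between the minima at the two ends of the path, in electronic energy at ωB97M-V/def2-TZVP//B3LYP-D3(BJ)/def2-SVP in the gas phase.

Last question: how far along is the transition state? Bond orders are Wiberg bond orders in the IAO basis and charges are IAO charges, at B3LYP-D3(BJ)/def2-SVP. The two new bonds carry a C8-C6 bond order of 0.31 at the transition state and a C9-C1 bond order of 0.33. The bond between the carbons of partner B stands at a C6-C1 bond order of 2.56. C8-C6 has covered 30% of the way to its product bond order, and C9-C1 has covered 32% of the way to its product bond order. The two forming bonds have made 31% of their change in bond order on average. The blind forecast that the transition state would be central does not hold: the transition state is early.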